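As drawn, the diene `[CH2:8]=[CH:7][C:2](=[CH2:6])F` carries a fluorine atom on C2, an inner carbon of its four-carbon chain, and both of its ends, C6 and C8, are unsubstituted methylene groups. The alkene partner `[CH2:4]=[CH:9]C(=O)OCC#N` bears an ester group on C9, whose alkoxy part is a methylene group attached to a cyano group, while C4 is a plain methylene end. Two bonds form: C8-C9 closes next to the ester-bearing carbon, and C6-C4 closes between the two methylene ends nearest the fluorinated carbon. C7-C2 rises to a double bond; C8-C7, C2-C6 and C9-C4 each drop to a single bond. The product `N#CCOC(=O)[C@@H]1CC=C(F)CC1` is a six-membered ring with the fluorine on its remaining double bond. At the saddle point the reacting atoms form a ring of six atoms, in the endo arrangement, with the ester carbonyl group s-cis to the reacting C9-C4 double bond.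

The forecaster reasoned that the ester group pulls density out of the alkene and that the cyanomethyl group strengthens this pull. It reasoned that the fluorine leaves the diene ordinary or slightly deactivated, so that the fluorine would not help the barrier much. For the reaction energy the forecaster argued that turning two pi bonds into two sigma bonds with ring closure should release much energy, and it thought that ester and fluorine would trim the gain slightly.

A convention is needed before any energy is quoted: barriers are counted from the separated molecules; unless something else is named they are given in electronic energy, in the gas phase, at ωB97M-V/def2-TZVP//B3LYP-D3(BJ)/def2-SVP. On that footing the saddle point stands at a barrier of 15.2 kcal/mol in electronic energy above the separated molecules at ωB97M-V/def2-TZVP//B3LYP-D3(BJ)/def2-SVP in the gas phase. The blind forecast of 20.0 kcal/mol for the barrier in electronic energy above the separated molecules at ωB97M-V/def2-TZVP//B3LYP-D3(BJ)/def2-SVP in the gas phase came out 4.8 kcal/mol too high. The other side of the step lies at a reaction energy of -47.1 kcal/mol in electronic energy between the separate, relaxed molecules of the two sides at ωB97M-V/def2-TZVP//B3LYP-D3(BJ)/def2-SVP in the gas phase. Regarding this quantity, the blind forecast of -38.0 kcal/mol for the reaction energy in electronic energy between the separate, relaxed molecules of the two sides at ωB97M-V/def2-TZVP//B3LYP-D3(BJ)/def2-SVP in the gas phase came out 9.1 kcal/mol too high.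

The same saddle point can be quoted in other kinds of energy. Including zero-point energy, the calculation yields a barrier of 16.9 kcal/mol in electronic energy with zero-point energy above the separated molecules at ωB97M-V/def2-TZVP//B3LYP-D3(BJ)/def2-SVP in the gas phase. The thermal step comes next: going from electronic energy to enthalpy at B3LYP-D3(BJ)/def2-SVP in the gas phase moves the barrier, counted from the separated molecules, by 0.9 kcal/mol, which counts as about the same. With the harmonic free energy the result is a barrier of 30.7 kcal/mol in free energy (harmonic, 1 atm) above the separated molecules at ωB97M-V/def2-TZVP//B3LYP-D3(BJ)/def2-SVP in the gas phase. Treating the low modes after Grimme leads to a barrier of 31.1 kcal/mol in free energy (low modes after Grimme, 1 atm) above the separated molecules at ωB97M-V/def2-TZVP//B3LYP-D3(BJ)/def2-SVP in the gas phase. The standard state of a free energy for dissolved species is a fixed concentration of one mole per litre for every solute, in place of a fixed gas pressure. In that standard state the computed value is a barrier of 29.2 kcal/mol in free energy (low modes after Grimme, 1 M) above the separated molecules at ωB97M-V/def2-TZVP//B3LYP-D3(BJ)/def2-SVP in the gas phase.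

The level of theory is the next variable: keeping the structures of the saddle point and of the minima on both sides as B3LYP-D3(BJ)/def2-SVP gave them, the barrier in electronic energy above the separated molecules in the gas phase is 7.8 kcal/mol at B3LYP-D3(BJ)/def2-SVP, 12.0 kcal/mol at B3LYP-D3(BJ)/def2-TZVP, 12.5 kcal/mol at M06-2X/6-311+G(d,p), 10.4 kcal/mol at M06-2X/6-31G(d) and 15.2 kcal/mol at ωB97M-V/def2-TZVP. For the basis set alone, set against B3LYP-D3(BJ)/def2-SVP, B3LYP-D3(BJ)/def2-TZVP//B3LYP-D3(BJ)/def2-SVP raises the barrier, counted from the separated molecules, by 4.2 kcal/mol, both in electronic energy in the gas phase. The continuum solvents come last. For acetonitrile, going from the gas phase to the SMD (solvation model based on density) continuum model of acetonitrile at B3LYP-D3(BJ)/def2-SVP, in electronic energy, moves the barrier, counted from the separated molecules, by 0.4 kcal/mol, which counts as about the same. For toluene, going from the gas phase to the SMD (solvation model based on density) continuum model of toluene at B3LYP-D3(BJ)/def2-SVP, in electronic energy, moves the barrier, counted from the separated molecules, by 0.0 kcal/mol, which counts as about the same.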